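One bond forms and two break in `Clc1ccc([S@+:6]([CH2-:2])[CH2:5][CH3:8])cc1>>Clc1ccc([S:6][CH3:2])cc1.[CH2:5]=[CH2:8]`: H8-C2 is the new bond, while H8-C8 and C5-S6 are lost. As drawn, from left to right, this step is an alpha',beta elimination of a free sulfonium ylide over five centres, the ylide carbon taking the beta hydrogen, giving an alkene and a sulfide.

The left side is a single molecule with two formal charges that cancel, plus on S6 and minus on C2. C2 is a methylene end with a lone pair as drawn. S6 is three-coordinate, and it holds an ethyl group through C5, along with C2 and a para-chlorophenyl ring. H8 is one of the three hydrogens on C8, the methyl end of that ethyl group. S6 is also drawn with a defined configuration.

The right side is two neutral molecules. The first is the sulfide, a methyl para-chlorophenyl sulfide. Its sulfur, S6, is two-coordinate and has no formal charge and no configuration marked in the drawing. C2 is its methyl carbon, also without a formal charge, and H8 is the third hydrogen on it. The second molecule is ethene, built from C5 and C8 alone. C8-C5, a single bond on the left, rises to a double bond.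

Both reaction energies are taken between the separate, relaxed molecules of the two sides, the reactant side's energy being taken off the product side's; throughout this class one molecule becomes two; the geometries, the harmonic frequencies and the energies all come from one level, B3LYP-D3(BJ)/def2-SVP in the gas phase; ideal gases, 1 atm for each species, 298.15 K: so the free energies are defined; the entropy term is the step's change of entropy times minus the temperature, and entropy that is lost gives that term a plus sign.

This step's reaction energy: -29.6 kcal/mol in electronic energy, -41.9 kcal/mol in free energy; the correction is -12.3 kcal/mol.

-11.2 kcal/mol is the entropy term by itself: splitting one molecule into two trades vibration for translation and rotation; the remaining -1.1 kcal/mol of the correction comes from zero-point energy and thermal enthalpy.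

Whatever the class, over 8,900 computed steps in which one molecule becomes two, the largest with 27 non-hydrogen atoms, the correction has a median of -15.2 kcal/mol, and four in five lie between -17.1 kcal/mol and -13.4 kcal/mol; for a similar step of a class not counted here the rule by the count of molecules says: take 15.2 kcal/mol off its electronic reaction energy; margin 1.9 kcal/mol. That margin comes from the steps counted, most of which lose a small molecule, and does not hold for every class: many steps that split a molecule take off about 18 kcal/mol.

In this one class 62 steps are counted: median correction -13.0 kcal/mol, four fifths of them between -13.9 kcal/mol and -12.0 kcal/mol; the step told here stands inside that range.

Knowing the class sharpens the estimate: take 13.0 kcal/mol off the electronic reaction energy of a further step to reach the one in free energy, margin 1.0 kcal/mol (how far that range reaches from its median: at least four in five of the counted steps stay within that margin); the two margins come from how far the corrections scatter; the error of the level itself is in neither.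

For this step the estimate by the count of molecules is -44.8 kcal/mol, the computed value -41.9 kcal/mol: 2.9 kcal/mol away, outside the count's margin of 1.9 kcal/mol.

By the class's median, -29.6 kcal/mol less 13.0 kcal/mol, the estimate for this step is -42.6 kcal/mol: a gap of 0.7 kcal/mol to the computed -41.9 kcal/mol, inside the class's margin of 1.0 kcal/mol; on this step the class's rule is the closer of the two.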